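`CC(=O)/[CH:2]=[N+:1](\C)[CH2-:8].N#CC[CH:4]=[CH2:7]`

Trust the drawing before anything else, and ask what it can settle. C2 carries an acetyl group and one hydrogen, and it is double-bonded to N1. N1 carries a methyl group and a formal positive charge. C8, on the same nitrogen, is a bare methylene end with a formal negative charge. In the other molecule, C7 is a terminal methylene, while C4 carries a cyanomethyl group, so the cyano group stands on a saturated carbon next to C4.

The step drawn here, read from left to right, is a 1,3-dipolar cycloaddition of an azomethine ylide to an alkene.

Partner A is `[CH2-:8]/[N+:1](C)=[CH:2]/C(C)=O`, which bears N1, C2 and C8, and partner B is `[CH2:7]=[CH:4]CC#N`, which bears C4 and C7.

Two bonds form, C2-C4 and C8-C7, and C4-C7 drops to a single bond, as does C2-N1. The product as drawn has a five-membered ring with one nitrogen in it.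

What could be said before any calculation? The forecaster reasoned that the cyano group would be insulated from the double bond. It judged that partner B would be a poor acceptor. The forecaster pictured the filled orbital of partner A pushing into the empty orbital of partner B. The acetyl group was thought to pull density from C2, leaving the largest coefficient of that filled orbital on C8. The empty orbital of partner B should likewise be larger on C7 than on C4. The forecaster concluded that C8-C7 would be the tighter contact and the further along, with C2-C4 noticeably longer. On the barrier, the forecaster argued that the acetyl group would dampen the donor strength of partner A. It also assumed that a small frontier gap would temper the climb.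

So what has to be known? The calculation treats the exo transition state, with the acetyl carbonyl group s-cis to the C2-N1 double bond. Does the path stop anywhere on the way? The path runs in one stage, and the saddle point has a single imaginary frequency of 344i cm-1.

How long are the two contacts at that point? The optimised structure has C2-C4 at 2.52 Å and C8-C7 at 2.23 Å at the transition state. The forecast of 2.40 Å for C2-C4 is 0.12 Å shorter than the calculated value and counts as a hit. The forecast of 2.15 Å for C8-C7 is 0.08 Å shorter than the calculated value and counts as a hit.

Distances alone give no measure of bonding, so a second yardstick is needed. By bond order is meant the Wiberg bond order in the IAO basis, by charge the IAO charge, at B3LYP-D3(BJ)/def2-SVP. The calculation puts the new contacts at a C2-C4 bond order of 0.23 at the transition state and a C8-C7 bond order of 0.35. C2-C4 stands at 25% of its change in bond order, and C8-C7 stands at 36% of its change in bond order. The blind forecast that C8-C7 would be further along than C2-C4 at the transition state has the numbers leaning in its favour: they put C8-C7 ahead, though not by enough on every measure for a firm call.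

What of two of the bonds whose computed order goes down? Here the saddle point has a C4-C7 bond order of 1.60 at the transition state and a C8-N1 bond order of 1.36.

Where on the path does this structure stand? The two forming bonds have made 30% of their change in bond order on average, and the saddle point is early.

Which partner gives electrons on the way there? Partner A has given up 0.10 e of charge at the transition state, and partner B has taken up 0.10 e of charge at the transition state.

Now the question of height, which needs its terms fixed. Unless something else is named, an energy here is an electronic energy at ωB97M-V/def2-TZVP on geometries from B3LYP-D3(BJ)/def2-SVP in the gas phase, and a barrier is counted from the separated molecules. The calculation gives a 1.2 kcal/mol barrier in electronic energy above the separated molecules at ωB97M-V/def2-TZVP//B3LYP-D3(BJ)/def2-SVP in the gas phase. The same saddle point also carries an 8.7 kcal/mol barrier in electronic energy above the complex of the two partners at ωB97M-V/def2-TZVP//B3LYP-D3(BJ)/def2-SVP in the gas phase. The blind forecast of 15.0 kcal/mol for the barrier in electronic energy above the separated molecules at ωB97M-V/def2-TZVP//B3LYP-D3(BJ)/def2-SVP in the gas phase lies 13.8 kcal/mol over the calculated value.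

What does it cost to bend each partner into shape? The electronic distortion energy of partner A at B3LYP-D3(BJ)/def2-SVP in the gas phase, 9.2 kcal/mol, is larger than that of partner B, 7.5 kcal/mol. Set against that cost stands an electronic interaction energy of -19.4 kcal/mol between the two distorted partners at the transition state at B3LYP-D3(BJ)/def2-SVP in the gas phase.

Where does the step end? Between the two sides the calculation finds a -63.1 kcal/mol reaction energy in electronic energy between the separate, relaxed molecules of the two sides at ωB97M-V/def2-TZVP//B3LYP-D3(BJ)/def2-SVP in the gas phase.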